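`c1ccc([CH:4]=[N+:5]=[N-:2])cc1.c1cc([C:1]#[CH:6])ccn1`

The ring of atoms in which the bonds change has five members at the saddle point, C4, N5, N2, C1 and C6, in the reaction `c1ccc([CH:4]=[N+:5]=[N-:2])cc1.c1cc([C:1]#[CH:6])ccn1>>c1ccc([C@@H:4]2[N:5]=[N:2][C:1](c3ccncc3)=[CH:6]2)cc1`.

As drawn, from left to right, this step is a 1,3-dipolar cycloaddition of a diazo compound to an alkyne.

The diazo compound contributes a chain of three atoms, C4, N5 and N2. C4 carries a phenyl group and a hydrogen, and N2 stands at the open end of the chain. The alkyne contributes two atoms: C1, which carries the pyridine ring through the carbon opposite the ring nitrogen, and C6, which carries a hydrogen. Two bonds form: C4-C6 joins the carbon of the diazo compound to the hydrogen-bearing carbon of the alkyne, and N2-C1 joins the open end of the chain to the carbon that holds the pyridine ring. As drawn, C4-N5 drops to a single bond and C6-C1 drops to a double bond. The new ring of the product contains a nitrogen-nitrogen double bond and a carbon-carbon double bond.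

The saddle point and the minima on both sides were optimised at B3LYP-D3(BJ)/def2-SVP in the gas phase. Each of the other levels enters as a single point on those structures. How high is the saddle point above the separated molecules at each level? How far does that number differ from one level to another? And what energy separates the two sides of the reaction?

Unless the sentence names something else, read every energy as electronic energy at B3LYP-D3(BJ)/def2-SVP in the gas phase and every barrier as measured from the separated molecules. The geometry's own level yields a barrier of 11.4 kcal/mol at B3LYP-D3(BJ)/def2-SVP in the gas phase, in electronic energy, above the separated molecules. With the dispersion term left off, the calculation arrives at a barrier of 18.0 kcal/mol at B3LYP/def2-SVP//B3LYP-D3(BJ)/def2-SVP in the gas phase, in electronic energy, above the separated molecules. The next entry in the series of levels is a barrier of 13.9 kcal/mol at M06-2X/6-31G(d)//B3LYP-D3(BJ)/def2-SVP in the gas phase, in electronic energy, above the separated molecules. Then comes a barrier of 14.9 kcal/mol at ωB97M-V/def2-TZVP//B3LYP-D3(BJ)/def2-SVP in the gas phase, in electronic energy, above the separated molecules. The series closes with a barrier of 14.9 kcal/mol at ωB97X-D/6-311+G(d,p)//B3LYP-D3(BJ)/def2-SVP in the gas phase, in electronic energy, above the separated molecules.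

Now the two sides of the reaction, from the open chain and the alkyne to the closed ring. The geometry's own level yields a -50.2 kcal/mol reaction energy at B3LYP-D3(BJ)/def2-SVP in the gas phase, in electronic energy, between the separate, relaxed molecules of the two sides. With the dispersion term left off, the figure is a -43.3 kcal/mol reaction energy at B3LYP/def2-SVP//B3LYP-D3(BJ)/def2-SVP in the gas phase, in electronic energy, between the separate, relaxed molecules of the two sides. The series continues with a -56.0 kcal/mol reaction energy at M06-2X/6-31G(d)//B3LYP-D3(BJ)/def2-SVP in the gas phase, in electronic energy, between the separate, relaxed molecules of the two sides. After that stands a -54.0 kcal/mol reaction energy at ωB97M-V/def2-TZVP//B3LYP-D3(BJ)/def2-SVP in the gas phase, in electronic energy, between the separate, relaxed molecules of the two sides. The last entry is a -54.2 kcal/mol reaction energy at ωB97X-D/6-311+G(d,p)//B3LYP-D3(BJ)/def2-SVP in the gas phase, in electronic energy, between the separate, relaxed molecules of the two sides.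

What, then, separates each barrier from that of the geometry's own level? For the dispersion term, at B3LYP-D3(BJ)/def2-SVP, in electronic energy, the D3(BJ) dispersion term lowers the barrier, counted from the separated molecules, by 6.6 kcal/mol. Taking the levels in the order used above, with B3LYP-D3(BJ)/def2-SVP as the reference, M06-2X/6-31G(d)//B3LYP-D3(BJ)/def2-SVP gives a barrier, counted from the separated molecules, that is 2.5 kcal/mol higher, in electronic energy in the gas phase. For the next level of the series, with B3LYP-D3(BJ)/def2-SVP as the reference, ωB97M-V/def2-TZVP//B3LYP-D3(BJ)/def2-SVP gives a barrier, counted from the separated molecules, that is 3.5 kcal/mol higher, in electronic energy in the gas phase. For the last one, with B3LYP-D3(BJ)/def2-SVP as the reference, ωB97X-D/6-311+G(d,p)//B3LYP-D3(BJ)/def2-SVP gives a barrier, counted from the separated molecules, that is 3.5 kcal/mol higher, in electronic energy in the gas phase.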